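`CC(C)[C:5](/[CH:4]=[CH:2]\[CH:1]=[CH:8]\C)=[C:9]=O`

At one end of the open chain stands C9, the ketene carbon, which carries the oxygen and is double-bonded to C5; C5 in turn bears an isopropyl group. At the other end stands C8, which bears a methyl group and one hydrogen and is double-bonded to C1. Between these ends lie C4 and C2, each with one hydrogen. The step as drawn is `CC(C)[C:5](/[CH:4]=[CH:2]\[CH:1]=[CH:8]\C)=[C:9]=O>>CC(C)[C:5]1=[CH:4][CH:2]=[CH:1][C@@H:8](C)[C:9]1=O`. The step drawn here, read from left to right, is a six-electron ring closure of a dienylketene to a cyclohexa-2,4-dienone. The product contains a six-membered ring. One new bond appears, C9-C8, and it closes that ring. Reading the two drawings side by side, C5-C4 and C2-C1 rise to double bonds, while C9-C5, C4-C2 and C1-C8 drop to single bonds. C8 ends as a ring carbon holding its methyl group and hydrogen. Three questions are open. How long is the new bond at the saddle point, and how far has it come? How far have the bonds of the chain moved by then? Does charge gather at either end of the new bond?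

The geometry answers the first question in part: the optimised saddle point has C9-C8 at 2.22 Å at the transition state, and the product has C9-C8 at 1.54 Å at the product end of the path. Here, by bond order is meant the Wiberg bond order in the IAO basis, by charge the IAO charge, at B3LYP-D3(BJ)/def2-SVP. The new bond shows a bond order of 0.27 for C9-C8 at the transition state, and C9-C8 stands at 26% of its change in bond order. The transition state is early, and the path has a single stage. Along the chain, one pair of bonds shows a bond order of 1.26 for C5-C4 at the transition state and a bond order of 1.26 for C2-C1. The other three bonds show a bond order of 1.45 for C9-C5, a bond order of 1.56 for C4-C2 and a bond order of 1.57 for C1-C8.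

For the two ends of the new bond, the path opens with 0.42 e on C9 at the reactant end of the path and -0.12 e on C8. Next come 0.37 e on C9 at the transition state and -0.15 e on C8.

How high is the climb to this point, and where does the step end? What follows is electronic energy at ωB97M-V/def2-TZVP on geometries from B3LYP-D3(BJ)/def2-SVP in the gas phase wherever nothing else is named, with each barrier counted from the reactant at its lowest located minimum. The calculation finds a barrier in electronic energy above the reactant at its lowest located minimum at ωB97M-V/def2-TZVP//B3LYP-D3(BJ)/def2-SVP in the gas phase that comes to 12.2 kcal/mol. The step ends with a reaction energy in electronic energy between the separate, relaxed molecules of the two sides at ωB97M-V/def2-TZVP//B3LYP-D3(BJ)/def2-SVP in the gas phase that comes to -28.0 kcal/mol.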